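Bonds to make in `CC(=O)[CH:6]=[N+:7]=[N-:5].C[C:3](C)=[CH2:2]>>CC(=O)[C@H:6]1[N:7]=[N:5][CH2:2][C:3]1(C)C`: C6-C3 and N5-C2, two new bonds between the two molecules. The step drawn here, read from left to right, is a 1,3-dipolar cycloaddition of a diazo compound to an alkene.

Left of the arrow, `CC(=O)[CH:6]=[N+:7]=[N-:5]` is the diazo partner: a chain of C6, N7 and N5, with C6 double-bonded to N7 and N7 double-bonded to N5. As drawn, N7 carries the positive formal charge and N5 the negative one. C6 holds one hydrogen and an acetyl group, so the carbonyl carbon stands directly next to a reacting atom. The other molecule, `[CH2:2]=[C:3](C)C`, is isobutene, and its double bond runs between C3 and C2. C2 is a methylene end with two hydrogens; C3 carries two methyl groups and no hydrogen.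

Now the pairing. C6, the carbon with the acetyl group, goes to C3, the carbon with the two methyl groups. N5, the end of the diazo chain, goes to C2, the methylene end. Closing C6-C3 and N5-C2 gives `CC(=O)[C@H:6]1[N:7]=[N:5][CH2:2][C:3]1(C)C`, whose five-membered ring runs C6, N7, N5, C2, C3 and back to C6.

Bookkeeping for the remaining bonds: C6-N7 drops to a single bond, and C3-C2 drops to a single bond. N7-N5 is drawn double on both sides of the arrow. No bond breaks in the drawing, and the product carries no formal charge.

What the product holds at the old reacting atoms: C6 now bears one hydrogen, the acetyl group, N7 and C3, and it is drawn as a stereocentre with one configuration. C3 bears its two methyl groups, C6 and C2, and so has no hydrogen. C2 is a methylene group between N5 and C3. The acetyl group and the two methyl groups are drawn the same on both sides.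

At the saddle point, the reacting atoms C6, N7, N5, C2 and C3 form a ring of five atoms, and the acetyl carbonyl group is s-trans to the reacting C6-N7 double bond. Question for later me: how far along its path does that saddle point lie, and where does this step stand among its like?

Counted from the complex of the two partners, the energies are electronic, at B3LYP-D3(BJ)/def2-SVP in the gas phase; how far a bond has come is measured by the share made of its change in Wiberg bond order from end to end of the path. 24.8 kcal/mol is the barrier, -16.6 kcal/mol the reaction energy. At the saddle point C6-C3 measures 2.28 Å (bond order 0.34) and N5-C2 measures 2.12 Å (bond order 0.39). At the saddle point the two forming bonds have come 37% of their way on the mean; its class, 657 steps computed alike, has a median of 34%, with eight of ten from 27% to 39%: this step lies inside that span. Of these steps the half with a reaction energy of -23.3 kcal/mol or under has its saddle points at a median of 32%, the other half at 37%: in this class the bonds have come less far at the saddle points of the more downhill steps; this step is of the less downhill half. Its class beside two others computed alike, in the order of their median reaction energies; each gives that median and the median of how far the bonds have come at the saddle points: a diimide reduction of an alkyne, 67 steps: -89.5 kcal/mol, 15%; this step's class, 657 steps: -23.3 kcal/mol, 34%; a [2+2] cycloreversion of a cyclobutanone to a ketene and an alkene, 32 steps: +22.7 kcal/mol, 52%. In this step's class the bonds have come within 7 points of the class's median in eight of ten or more of the steps: so much to allow for on a next step of the class; less far the more downhill that next step is. For steps of this kind the more reliable ωB97M-V/def2-TZVP puts the reaction energy about 8 kcal/mol lower than B3LYP-D3(BJ)/def2-SVP does, which would make it about -25 kcal/mol for this step. At ωB97M-V/def2-TZVP the median reaction energy for this step's class would be about -31 kcal/mol in place of -23.3 kcal/mol.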